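In `COC/[C:1](=[CH:8]/[CH:2]=[CH2:9])[CH:7]=[CH2:6]` the carbon C1 carries three things: a methoxymethyl group, the vinyl group C7-C6, and the double bond to C8. C8 is joined to C2, and C2 bears the terminal methylene C9. The chain C6, C7, C1, C8, C2, C9 is thus a run of six carbons with three double bonds, and both of its ends, C6 and C9, are methylene carbons. The ether oxygen is separated from C1 by one saturated carbon and sits on none of the reacting atoms.

What has to happen to reach `COC[C:1]1=[CH:7][CH2:6][CH2:9][CH:2]=[CH:8]1`? The product is a six-membered ring, so the two chain ends must be joined. C9-C6 forms. Each of C9-C2, C8-C1 and C7-C6 drops to a single bond. Each of C2-C8 and C1-C7 rises to a double bond. The methoxymethyl group remains on C1 and is drawn the same on both sides.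

How high is the saddle point of this ring closure, and from where is the height counted? Does the answer change with the method applied to the same geometries, or with a surrounding medium? These questions need a convention, which is this: barriers are counted from the reactant at its lowest located minimum; unless something else is named they are given in electronic energy, in the gas phase, at ωB97M-V/def2-TZVP//B3LYP-D3(BJ)/def2-SVP.

Under that convention the ring closure has a barrier of 29.7 kcal/mol in electronic energy above the reactant at its lowest located minimum at ωB97M-V/def2-TZVP//B3LYP-D3(BJ)/def2-SVP in the gas phase.

Is the lowest minimum of the open chain the only place to count from? The path that leads back from the saddle point ends in a minimum of its own. Counted from that point, the same saddle point has a barrier of 22.7 kcal/mol in electronic energy above the minimum at the reactant end of the path at ωB97M-V/def2-TZVP//B3LYP-D3(BJ)/def2-SVP in the gas phase.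

What do other methods give for the same structures? Set side by side, with the saddle point and the minima on both sides kept as optimised at B3LYP-D3(BJ)/def2-SVP, the barrier in electronic energy above the reactant at its lowest located minimum in the gas phase comes to 27.6 kcal/mol at B3LYP-D3(BJ)/def2-SVP, 27.5 kcal/mol at B3LYP-D3(BJ)/6-31G(d), 29.9 kcal/mol at M06-2X/def2-TZVP, 28.8 kcal/mol at ωB97X-D/def2-SVP and 29.7 kcal/mol at ωB97M-V/def2-TZVP.

How does each of them stand against the method that produced the geometries? With the other small basis, in electronic energy in the gas phase, the change from B3LYP-D3(BJ)/def2-SVP to B3LYP-D3(BJ)/6-31G(d)//B3LYP-D3(BJ)/def2-SVP moves the barrier, counted from the reactant at its lowest located minimum, by 0.2 kcal/mol, which counts as about the same. For the next functional, in electronic energy in the gas phase, the change from B3LYP-D3(BJ)/def2-SVP to ωB97X-D/def2-SVP//B3LYP-D3(BJ)/def2-SVP raises the barrier, counted from the reactant at its lowest located minimum, by 1.2 kcal/mol. For the third, in electronic energy in the gas phase, the change from B3LYP-D3(BJ)/def2-SVP to M06-2X/def2-TZVP//B3LYP-D3(BJ)/def2-SVP raises the barrier, counted from the reactant at its lowest located minimum, by 2.3 kcal/mol.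

What does a medium around the molecule do to the height? For toluene there are two models. In one, going from the gas phase to a conductor-like polarizable continuum model of toluene at B3LYP-D3(BJ)/def2-SVP, in electronic energy, moves the barrier, counted from the reactant at its lowest located minimum, by 0.0 kcal/mol, which counts as about the same. In the other, going from the gas phase to the SMD (solvation model based on density) continuum model of toluene at B3LYP-D3(BJ)/def2-SVP, in electronic energy, moves the barrier, counted from the reactant at its lowest located minimum, by 0.7 kcal/mol, which counts as about the same.

And acetonitrile, again in two models? In one, going from the gas phase to a conductor-like polarizable continuum model of acetonitrile at B3LYP-D3(BJ)/def2-SVP, in electronic energy, moves the barrier, counted from the reactant at its lowest located minimum, by 0.0 kcal/mol, which counts as about the same. In the other, going from the gas phase to the SMD (solvation model based on density) continuum model of acetonitrile at B3LYP-D3(BJ)/def2-SVP, in electronic energy, moves the barrier, counted from the reactant at its lowest located minimum, by 0.7 kcal/mol, which counts as about the same.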